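Let us put on the board what the forecaster could see, and what not. It had the drawn reaction `C[CH:7]([CH:2]=O)[NH:6][C:5]#N>>[H]/[N:6]=[CH:7]/C.N#[C:5][CH:2]=O`, the list of bonds that change, the level and the medium. It had no number from any calculation.

We read the drawing ourselves. In the reactant `C[CH:7]([CH:2]=O)[NH:6][C:5]#N` the atom C7 carries a methyl group, the formyl carbon C2 and the nitrogen N6. N6 carries a hydrogen and the cyano carbon C5. On the product side stand two molecules, `[H]/[N:6]=[CH:7]/C` and `N#[C:5][CH:2]=O`. Between the two pictures C7-C2 breaks and N6-C5 breaks. C2-C5 forms. C7-N6 rises to a double bond. The four reacting atoms C5, N6, C7 and C2 make a ring of four at the saddle point.

Now the forecaster's line of thought. The forecaster reasoned that a four-centre exchange should be costly, since the orbitals that have to overlap would be poorly aligned. It thought the cyano group would be a poor migrating group, because its linear carbon has no lone pair to bridge with. The forecaster expected some relief from polarity: C5 could leave with cyanide-like character, and the formyl carbon C2 should welcome it. It reasoned that the lone pair on N6 would push into the new imine bond and, mistakenly, that this would help to expel the cyano group; such a push expels a group from C7, not from N6 itself. The forecaster assumed that the two sides would lie close in energy, and it concluded that the barrier should be costly without being extreme. The forecaster judged bond making and bond breaking to be balanced, so it expected a central transition state. For the lengths, the forecaster expected C7-C2 to be clearly stretched. It expected N6-C5 to be less extended, because the cyano group was thought to stay close to both partners.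

We turn to the geometry at the saddle point, where the calculation gives 1.79 Å for C2-C5 and 1.76 Å for C7-C2 and 1.91 Å for N6-C5 at the transition state. The guess that N6-C5 would be less extended than C7-C2 does not hold. For what follows, bond orders are Wiberg bond orders in the IAO basis and charges are IAO charges, at B3LYP-D3(BJ)/def2-SVP on the data set's geometries. On how far each bond has come: C7-C2 stands at 36% of its change in bond order at the transition state, and N6-C5 stands at 65% of its change in bond order. For the new bond, C2-C5 stands at 55% of its change in bond order. Over the ring as a whole, the three forming and breaking bonds have made 52% of their change in bond order on average, and the calculation gives a synchronicity of 0.85 at the transition state. For the bond that turns into the imine, the calculation gives C7-N6 with a bond order of 1.22 at the transition state.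

Now we need energies, and for these the level is B3LYP-D3/TZVP in the gas phase and the energies are given in electronic energy, unless something else is named; a barrier is counted from the reactant as the data set optimised it on its own. Bond orders and charges are ours, at B3LYP-D3(BJ)/def2-SVP on the geometries of the RGD1 data set; the energies are that set's own, at B3LYP-D3/TZVP; the set assigned the saddle point to this reaction with a trained classifier, and it reports no path followed from it at a DFT level. For the forward step the calculation gives a barrier of 94.0 kcal/mol in electronic energy at B3LYP-D3/TZVP in the gas phase (above the reactant as the data set optimised it on its own). Between the two sides it gives a 23.8 kcal/mol reaction energy in electronic energy at B3LYP-D3/TZVP in the gas phase (between the molecules of the two sides, each as the data set optimised it on its own). At this level the calculation thus puts the separate products further uphill than the forecaster's guess of two sides close in energy. For the way back it gives a reverse barrier in electronic energy at B3LYP-D3/TZVP in the gas phase (above the separate products, each as the data set optimised it on its own) that comes to 70.2 kcal/mol.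

We go through the items one by one. On the look of the saddle point: the blind forecast that the transition state would be central holds: the saddle point is central. On the carbon-carbon bond that breaks: the blind forecast of 2.05 Å for C7-C2 at the transition state is 0.29 Å longer than the calculated value. On the bond from the nitrogen to the cyano carbon: the forecast of 1.85 Å for N6-C5 is 0.06 Å shorter than the calculated value and counts as a hit. On the height of the barrier: the blind forecast of 48.0 kcal/mol for the barrier in electronic energy at B3LYP-D3/TZVP in the gas phase (above the reactant as the data set optimised it on its own) lies 46.0 kcal/mol under the calculated value.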